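`CCC[C:9]#[N+:2][S-:8].C[C:4](C=O)=[CH2:3]`

Look at the atoms that react. You have a three-atom chain, C9, N2 and S8, with the varied group on C9. Facing it is a double bond: C3 is a bare methylene end, and C4 carries a methyl group and a formyl group. Here is the propyl member: `CCC[C:9]#[N+:2][S-:8].C[C:4](C=O)=[CH2:3]>>CCC[C:9]1=[N:2][S:8][CH2:3][C@@:4]1(C)C=O`. Two bonds form, C9-C4 and S8-C3, while C9-N2 drops from a triple to a double bond and C4-C3 drops to a single bond. The product, `CCCC1=NSC[C@@]1(C)C=O`, holds a five-membered ring.

What differs? Only the group on C9. In the propyl member and in `COC(=O)C[C:9]#[N+:2][S-:8]`, the (methoxycarbonyl)methyl member, a methylene carbon is bonded to C9, and in the second of these the ester sits on that methylene. In `Fc1ccccc1[C:9]#[N+:2][S-:8]` and `[S-:8][N+:2]#[C:9]c1ccc(Cl)cc1`, a ring carbon is bonded to C9. The fluorine of the 2-fluorophenyl group stands beside that ring carbon, and the chlorine of the 4-chlorophenyl group stands opposite it.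

What would these drawings lead you to think? The forecaster reasoned that a plain alkyl group would raise the filled orbital of the dipole and would cost no conjugation as C9 bends toward C4. The forecaster expected that the propyl member would have the lowest barrier. The ester should pull density through the methylene, and that should put its member a step above propyl. The forecaster thought that both aryl groups would lose conjugation as C9 bends, and that their halogens would lower the filled orbital further. The forecaster wrongly supposed that the ortho fluorine would twist its ring and weaken that conjugation, so less would be lost on the way to the transition state; in fact the starting dipole is linear, and the ring cannot twist out of conjugation with it. The para-substituted ring should keep its conjugation whole. The forecaster judged that the 4-chlorophenyl member would have the highest barrier, with the 2-fluorophenyl member just below it.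

Now to the calculation. What follows is electronic energy at ωB97M-V/def2-TZVP on geometries from B3LYP-D3(BJ)/def2-SVP in the gas phase wherever nothing else is named, with each barrier counted from the separated molecules. The blind forecast that the barriers would rise in the order the propyl member, the (methoxycarbonyl)methyl member, the 2-fluorophenyl member and the 4-chlorophenyl member holds as far as the calculation tells them apart: in rising order of the barrier in electronic energy above the separated molecules at ωB97M-V/def2-TZVP//B3LYP-D3(BJ)/def2-SVP in the gas phase: the (methoxycarbonyl)methyl member, 2.8 kcal/mol, and the propyl member, 3.7 kcal/mol, about the same; the 2-fluorophenyl member, 5.1 kcal/mol, and the 4-chlorophenyl member, 5.7 kcal/mol, about the same. Across the series you have a range of 2.9 kcal/mol between the lowest and the highest value of the barrier in electronic energy above the separated molecules at ωB97M-V/def2-TZVP//B3LYP-D3(BJ)/def2-SVP in the gas phase in the series.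

Next, the reaction energy. The calculation ranks the members in rising order of the reaction energy in electronic energy between the separate, relaxed molecules of the two sides at ωB97M-V/def2-TZVP//B3LYP-D3(BJ)/def2-SVP in the gas phase: the (methoxycarbonyl)methyl member, -50.4 kcal/mol; the 4-chlorophenyl member, -46.5 kcal/mol; the 2-fluorophenyl member, -45.2 kcal/mol, and the propyl member, -44.6 kcal/mol, about the same. Does the reaction energy go along with the barrier here?

Among the four members, in two of the three pairs that differ in both, the lower barrier in electronic energy above the separated molecules at ωB97M-V/def2-TZVP//B3LYP-D3(BJ)/def2-SVP in the gas phase goes with the lower reaction energy between the separate, relaxed molecules of the two sides, in the other one with the higher: the two do not go one way together; in one further pair the barrier differs though the reaction energy does not.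

Turn now to the saddle point itself. The bond orders are of Wiberg's kind, in the IAO basis, at B3LYP-D3(BJ)/def2-SVP. The transition state is early in all four members. How far have the bonds come? The two forming bonds have made 31% of their change in bond order on average at the transition state of the (methoxycarbonyl)methyl member, and the two forming bonds have made 33% of their change in bond order on average at the transition state of the propyl member. For the two members with a ring on C9, the two forming bonds have made 34% of their change in bond order on average at the transition state of the 2-fluorophenyl member, and the two forming bonds have made 34% of their change in bond order on average at the transition state of the 4-chlorophenyl member.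

And the distances? For S8-C3 the optimised structures stand in rising order of the length of S8-C3 at the transition state: the 2-fluorophenyl member, 2.43 Å, and the 4-chlorophenyl member, 2.43 Å, and the propyl member, 2.45 Å, about the same; the (methoxycarbonyl)methyl member, 2.49 Å. On the other new bond, the two members with a methylene on C9 show C9-C4 measuring 2.34 Å at the transition state of the (methoxycarbonyl)methyl member and C9-C4 measuring 2.34 Å at the transition state of the propyl member. The two with a ring there show C9-C4 measuring 2.35 Å at the transition state of the 2-fluorophenyl member and C9-C4 measuring 2.36 Å at the transition state of the 4-chlorophenyl member.

How evenly do the two bonds change? The methylene-bearing members come with a synchronicity of 0.79 at the transition state of the (methoxycarbonyl)methyl member and a synchronicity of 0.77 at the transition state of the propyl member. The ring-bearing members come with a synchronicity of 0.74 at the transition state of the 2-fluorophenyl member and a synchronicity of 0.73 at the transition state of the 4-chlorophenyl member.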